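The methyl member is drawn as `C[N+:5]([B-:3](F)(F)[CH2:8][CH:4]=[CH2:7])=[C:6](C)C>>C[N:5]([B:3](F)F)[C:6](C)(C)[CH2:7][CH:4]=[CH2:8]`, the cyclopropyl member as `C[C:6](C)=[N+:5](C1CC1)[B-:3](F)(F)[CH2:8][CH:4]=[CH2:7]>>C[C:6](C)([CH2:7][CH:4]=[CH2:8])[N:5](C1CC1)[B:3](F)F`. One class holds both reactions shown: taken from left to right as drawn, either one is a transfer of the allyl group from boron to the imine carbon within the adduct of an allylborane with an imine, over a ring of six, giving an aminoborane.

Both reactions have the same reacting atoms, B3, N5, C6, C7, C4 and C8, and the same change of bonds. On the left-hand side of each stands a single molecule with two formal charges. B3 is negative and bears two fluorine atoms and the allyl group, attached through C8. N5 is positive and doubly bonded to C6, which carries two methyl groups. C7-C4 is the double bond of the allyl group. On the right-hand side stands a single molecule free of formal charges, in which B3 has three bonds, to two fluorine atoms and to N5. C7-C6 is a new bond, and it makes C6 a saturated carbon bearing the two methyl groups, N5 and C7. C8-B3 is lost. C4-C8 rises to a double bond, C7-C4 drops to a single bond, and N5-C6 drops to a single bond. The one group changed is the substituent on N5: a methyl group in the methyl member, a cyclopropyl group in the cyclopropyl member. On both sides it sits directly on N5, an atom whose bonds change.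

The four reaction energies are electronic energies, computed for the gas phase; at neither level is a structure relaxed again: reactants and products stand as optimised at B3LYP-D3(BJ)/def2-SVP; for both members the reaction energy is taken between the reactant and the product, each at its lowest located minimum, right-hand side less left-hand side; a difference of 1.0 kcal/mol or less is too close to call; above that, the lower reaction energy is the more negative or less positive one. At B3LYP-D3(BJ)/def2-SVP, -13.4 kcal/mol is computed as the reaction energy of the methyl member, -15.5 kcal/mol as that of the cyclopropyl member; the cyclopropyl member's reaction energy is the lower of the two, by 2.1 kcal/mol. For the reaction energy at B3LYP-D3(BJ)/def2-TZVP the calculation returns -12.5 kcal/mol for the methyl member and -14.4 kcal/mol for the cyclopropyl member: the cyclopropyl member is lower in reaction energy by 1.9 kcal/mol. Subtracting the methyl member's reaction energy from the cyclopropyl member's gives the energy of a formal exchange: the cyclopropyl member's reaction forwards, the methyl member's backwards. As the level changes, the methyl member's reaction energy shifts by +0.9 kcal/mol, the cyclopropyl member's by +1.1 kcal/mol; that takes the difference from -2.1 kcal/mol to -1.9 kcal/mol: a change of 0.2 kcal/mol. For this class the count runs over 182 pairs, which draw on 134 reactions: signs aside, the median is 0.9 kcal/mol for a reaction energy's shift and 0.4 kcal/mol for a difference's change, and 0.8 kcal/mol bounds the change in eight pairs out of ten; of 102 pairs with a lower member at B3LYP-D3(BJ)/def2-SVP, that member is still the lower at B3LYP-D3(BJ)/def2-TZVP in 90, the other one in none, and the call is too close in 12; this pair was itself counted for the class. In the case of one more pair from this class, carry the difference at B3LYP-D3(BJ)/def2-SVP over unchanged; eight times out of ten the difference at B3LYP-D3(BJ)/def2-TZVP lies within 0.8 kcal/mol of that; of the 102 ranked pairs the ranking survives in 90; for a single reaction energy the median shift is 0.9 kcal/mol: at least twice a difference's 0.4 kcal/mol; whether either level is right in itself, these counts do not say. For this pair the rule is off by 0.2 kcal/mol, a miss within the 0.8 kcal/mol that covers eight pairs in ten; and the cyclopropyl member keeps the lower reaction energy from B3LYP-D3(BJ)/def2-SVP to B3LYP-D3(BJ)/def2-TZVP.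

How often such an estimate holds was counted on some computed cases of the class; for further cases it may hold less often.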